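`COC(=O)[c:1]1c(=O)o[cH:9][cH:7][cH:2]1.c1coc([CH:8]=[CH2:4])c1`

Two bonds have to be made, C1-C4 and C9-C8, and no bond has to be broken outright in the step drawn as `COC(=O)[c:1]1c(=O)o[cH:9][cH:7][cH:2]1.c1coc([CH:8]=[CH2:4])c1>>COC(=O)[C@@:1]12C(=O)O[C@@H:9]([CH:7]=[CH:2]1)[C@H:8](c1ccco1)[CH2:4]2`.

The step drawn here, read from left to right, is a Diels-Alder reaction of a 2-pyrone with an alkene.

On the left stand two molecules: a six-membered ring lactone, the pyrone, with a methyl ester group on it, and a furan ring carrying a vinyl group. On the right stands one molecule, a bridged bicyclic lactone. C1-C4 joins the ring carbon that bears the ester group, next to the lactone carbonyl, to the methylene end of the vinyl group, which has two hydrogens. C9-C8 joins the ring carbon bonded to the lactone oxygen, which has one hydrogen, to the vinyl carbon that bears the furan ring and one hydrogen. In the pyrone, written with alternating bonds, C1-C2 and C7-C9 are the double bonds. C1-C2 drops to a single bond, C7-C9 drops to a single bond, and C2-C7 rises to a double bond. In the vinyl group, C4-C8 drops to a single bond. In the product, C1 and C9 are the bridgeheads, and three bridges link them: the lactone carbonyl with its oxygen, the pair C2 and C7, and the pair C4 and C8. The product as drawn has three stereocentres, at C1, C9 and C8.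

The class is one in which two molecules become one; the two reaction energies told here are taken between the separate, relaxed molecules of the two sides, as the product side's energy less the reactant side's; everything here is at B3LYP-D3(BJ)/def2-SVP in the gas phase, the geometries and harmonic frequencies too; each species counts as an ideal gas at 1 atm, 298.15 K. The electronic reaction energy of this step, -21.6 kcal/mol, becomes -3.5 kcal/mol in free energy: the correction amounts to +18.1 kcal/mol. +14.8 kcal/mol is the entropy term by itself: two freely moving molecules have become one, which trades translation and rotation for vibration; the rest of the correction, +3.3 kcal/mol, is zero-point energy and thermal enthalpy. Leaving the class aside and counting all 22,021 computed steps in which two molecules become one, none larger than 28 non-hydrogen atoms, the median of the corrections is +18.1 kcal/mol and four in five fall between +16.1 kcal/mol and +19.7 kcal/mol; for a similar step of a class not counted here: add 18.1 kcal/mol to its electronic reaction energy; margin 2.0 kcal/mol. That count is mostly of cycloadditions, though, and a whole class of any kind can lie outside its margin, often at about 15 kcal/mol. In this class by itself 317 steps are counted: a median correction of +18.8 kcal/mol, with four in five from +18.1 kcal/mol to +19.5 kcal/mol; this step lies at the lower end of that range. The reaction energy in free energy of a further step of this class is estimated by its electronic reaction energy plus 18.8 kcal/mol, the margin being 0.7 kcal/mol, as far as that range reaches from the median; both margins are on the correction between the two kinds of energy, neither on the level's own error. For this step the coarser estimate, -3.5 kcal/mol, meets the computed value to the tenth. With the class known, -21.6 kcal/mol plus 18.8 kcal/mol comes to -2.8 kcal/mol, which leaves 0.7 kcal/mol to the computed -3.5 kcal/mol, inside the class's margin of 0.7 kcal/mol; on this step the rule by the count of molecules is the closer of the two. B3LYP-D3(BJ)/def2-SVP puts this step's electronic reaction energy too high: on the same geometries ωB97M-V/def2-TZVP gives -28.9 kcal/mol.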